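`N#CC[C@@H:6]1[CH2:8][C@H:4]2[CH:2]=[CH:9][C@@H:10]1[CH:5]=[CH:1]2>>N#CC[CH:6]=[CH2:8].[cH:4]1[cH:2][cH:9][cH:10][cH:5][cH:1]1`

`CC(C)O[C@H:6]1[CH2:8][C@@H:4]2[CH:2]=[CH:9][C@H:10]1[CH:5]=[CH:1]2>>CC(C)O[CH:6]=[CH2:8].[cH:4]1[cH:2][cH:9][cH:10][cH:5][cH:1]1`

Read from left to right, both reactions drawn here are of one class: each is a retro-Diels-Alder loss of an alkene from a bicyclooctadiene to an arene.

The single change between the two structures is the group on C6: the cyanomethyl member carries there a methylene carbon bearing a cyano group, the isopropoxy member an oxygen bearing an isopropyl group. The remainder of each reactant is one and the same bicyclooctadiene skeleton. C4 and C10 are its bridgeheads, and three bridges of two carbons each join them: the alkene bridges C2-C9 and C5-C1, and the saturated bridge C6-C8, in which C8 is a methylene carbon. C8 is bonded to C4, and C6 is bonded to C10. In both reactions two bonds break, C4-C8 and C10-C6, and no bond forms between atoms that were unbonded in the reactant. The varied group stands directly on a reacting atom: C6 is one end of the breaking bond C10-C6. C6-C8 rises to a double bond, and this bridge departs as an alkene that keeps the group on C6: allyl cyanide from the cyanomethyl member, isopropyl vinyl ether from the isopropoxy member. The ring of C4, C2, C9, C10, C5 and C1 remains behind as benzene, the second product of both reactions.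

At 1.0 kcal/mol or less a gap counts as too close to call; the energies at both levels rest on the geometries optimised at B3LYP-D3(BJ)/def2-SVP; both members' barriers are counted from the reactant at its lowest located minimum; all barriers here are electronic energies in the gas phase. The cyanomethyl member comes to a barrier of 28.6 kcal/mol at B3LYP-D3(BJ)/def2-SVP, the isopropoxy member to one of 27.2 kcal/mol: the two lie 1.4 kcal/mol apart, and the isopropoxy member has the lower barrier. The barriers at B3LYP-D3(BJ)/def2-TZVP are 26.4 kcal/mol for the cyanomethyl member and 25.0 kcal/mol for the isopropoxy member; between the two lies a gap of 1.4 kcal/mol, the isopropoxy member being the lower. Going from B3LYP-D3(BJ)/def2-SVP to B3LYP-D3(BJ)/def2-TZVP, the barrier of the cyanomethyl member moves by -2.2 kcal/mol, that of the isopropoxy member by -2.2 kcal/mol: taken as the isopropoxy member's barrier less the cyanomethyl member's, the gap is -1.4 kcal/mol before the change and after, the same to the tenth. Among 130 counted pairs that 110 reactions of the class form, a single barrier moves by a median of 2.5 kcal/mol, the gap of a pair by a median of 0.2 kcal/mol, signs left aside; eight of ten gaps stay within 0.3 kcal/mol; where the gap is called at B3LYP-D3(BJ)/def2-SVP, in 61 pairs, the order holds at B3LYP-D3(BJ)/def2-TZVP in 60, turns in none and is too close to call in 1; this pair is among those counted. As for a further pair of this class, the estimate of the gap at B3LYP-D3(BJ)/def2-TZVP is the gap at B3LYP-D3(BJ)/def2-SVP, to within 0.3 kcal/mol in eight cases of ten; a barrier by itself moves by 2.5 kcal/mol in the median, at least twice as far as a gap (0.2 kcal/mol); the 0.3 kcal/mol comes from the spread of the gaps' moves and says nothing of the error of either level. Worked on this pair: a move of 0.0 kcal/mol, within the allowance of 0.3 kcal/mol; and the order stands: the lower barrier is the isopropoxy member's at B3LYP-D3(BJ)/def2-SVP and at B3LYP-D3(BJ)/def2-TZVP.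

How often such an estimate holds was counted on some computed cases of the class; for further cases it may hold less often.

On the same geometries the more reliable ωB97M-V/def2-TZVP gives barriers of 35.6 kcal/mol for the cyanomethyl member and 35.3 kcal/mol for the isopropoxy member. By those values the two barriers are too close to rank.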